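In `C[C:3](C)([CH2:4]CC#N)[N+:2](C)(C)[O-:1]` the oxide oxygen O1 sits on N2, which carries two methyl groups and is bonded to C3. C3 in turn bears two methyl groups and C4, and C4 bears H4 and a cyanomethyl group. The drawn step is `C[C:3](C)([CH2:4]CC#N)[N+:2](C)(C)[O-:1]>>C[C:3](C)=[CH:4]CC#N.C[N:2](C)[OH:1]`: H4 moves from C4 to O1, C3-N2 breaks, and C4-C3 rises to a double bond, giving the alkene `C[C:3](C)=[CH:4]CC#N` and the hydroxylamine `CN(C)O`. The second member, `C[C:3](C)([CH2:4]C(F)F)[N+:2](C)(C)[O-:1]`, keeps all of these atoms and carries a difluoromethyl group on C4 in place of the cyanomethyl group. The change therefore stands on an atom that loses a bond. The two fluorines lie on the carbon bonded to C4, as does the cyano group in the first member.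

From the structures alone, a forecaster would expect the group on C4 to act chiefly through induction. The forecaster reasoned that C4 would carry some carbanionic character at the saddle point. Electron-withdrawing groups next to C4 should then acidify H4 and stabilise that partial negative charge. Two fluorines on the atom bonded to C4 should withdraw more strongly through the bonds than a cyano group, which the forecaster mistakenly placed one atom further out, though it too sits on the atom bonded to C4. The forecaster concluded that the difluoromethyl member would have the lower barrier, and it guessed a figure for the gap between the two members.

What follows is electronic energy at ωB97M-V/def2-TZVP on geometries from B3LYP-D3(BJ)/def2-SVP in the gas phase, with each barrier counted from the reactant at its lowest located minimum, wherever nothing else is named. The blind forecast that the difluoromethyl member would have the lower barrier holds: the barrier in electronic energy above the reactant at its lowest located minimum at ωB97M-V/def2-TZVP//B3LYP-D3(BJ)/def2-SVP in the gas phase for the cyanomethyl member, 25.7 kcal/mol, is higher than that for the difluoromethyl member, 22.7 kcal/mol. On the size of the difference, the blind forecast of 1.5 kcal/mol for the gap by which the difluoromethyl member would lie below the other, both barriers taken in electronic energy above the reactant at its lowest located minimum at ωB97M-V/def2-TZVP//B3LYP-D3(BJ)/def2-SVP in the gas phase, came out 1.5 kcal/mol too small, which counts as a hit. Between the two members, the barrier in electronic energy above the reactant at its lowest located minimum at ωB97M-V/def2-TZVP//B3LYP-D3(BJ)/def2-SVP in the gas phase of the difluoromethyl member lies 3.0 kcal/mol below that of the cyanomethyl member. Both sides of the reaction can be set against each other as well, and the reaction energy in electronic energy between the separate, relaxed molecules of the two sides at ωB97M-V/def2-TZVP//B3LYP-D3(BJ)/def2-SVP in the gas phase for the cyanomethyl member, 4.6 kcal/mol, is lower than that for the difluoromethyl member, 5.7 kcal/mol.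

The transition states come next, and the group on C4 directs attention to the hydrogen in transit. The bond orders are of Wiberg's kind, in the IAO basis, at B3LYP-D3(BJ)/def2-SVP. Around C4 the bonds to ask about are H4-C4, which breaks, and H4-O1, which forms. H4 stands with H4-C4 measuring 1.30 Å at the transition state of the cyanomethyl member and H4-O1 measuring 1.30 Å. At the transition state of the cyanomethyl member, H4-C4 and H4-O1 are about equally far along. The other member has H4-C4 measuring 1.33 Å at the transition state of the difluoromethyl member and H4-O1 measuring 1.27 Å. H4-C4 and H4-O1 are about equally far along at the transition state of the difluoromethyl member. Across the three drawn bonds, the two members are about the same in the share of its change in bond order that H4-O1 has made, the share of its change in bond order that H4-C4 has made and the share of its change in bond order that C3-N2 has made, all at the transition state. As to the position of the saddle point on the path, the transition state is central in both members.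

Attention then passes to C3-N2, the bond that links the nitrogen to the carbon skeleton. C3-N2 and H4-C4 are about equally far along at the transition state of the difluoromethyl member. Read as a distance, C3-N2 at the transition state of the cyanomethyl member, 2.19 Å, is longer than that bond at the transition state of the difluoromethyl member, 2.12 Å. Does the C3-N2 distance at the transition state go along with the barrier here? In this pair the lower barrier in electronic energy above the reactant at its lowest located minimum at ωB97M-V/def2-TZVP//B3LYP-D3(BJ)/def2-SVP in the gas phase goes with the shorter C3-N2 distance at the transition state.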